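`CC(C)[C:2]1=[CH:6][C@@:7](C)([C:9](C)=O)[CH:5]=[CH:1]1`

An acetyl group and a methyl group share the ring carbon C7, the acetyl group being bound through its carbonyl carbon, C9; the ring neighbours of C7, C5 and C6, each bear one hydrogen, and C2, bonded to C6 and C1, bears an isopropyl group: `CC(C)[C:2]1=[CH:6][C@@:7](C)([C:9](C)=O)[CH:5]=[CH:1]1>>CC(C)[C:2]1=[CH:1][C@H:5]([C:9](C)=O)[C:7](C)=[CH:6]1`. As drawn, from left to right, this step is a [1,5]-sigmatropic shift of an acyl group around a cyclopentadiene ring.

What kind of molecule is the reactant? It is a cyclopentadiene, a five-membered carbon ring with two double bonds. Its ring atoms run C1, C2, C6, C7, C5 and back to C1. The double bonds are C2-C6 and C1-C5, and C1-C2 is the single bond between them. C7 is the saturated ring carbon, and all four of its neighbours are carbons: C5, C6, C9 and the methyl carbon. It is also the stereocentre of the reactant.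

Which bonds to the acetyl group change? C9-C7 breaks and C9-C5 forms, in the same step. The acetyl group thus passes from C7 to the neighbouring ring carbon C5, while the methyl group stays on C7.

What happens to the ring bonds? C1-C5 drops to a single bond, and C2-C6 drops to a single bond. C1-C2 rises to a double bond, and C7-C6 rises to a double bond. The isopropyl group stays on C2.

What is new in the product, `C[C:9](=O)[C@H:5]1[CH:1]=[C:2](C(C)C)[CH:6]=[C:7]1C`? Its saturated ring carbon and stereocentre is C5, which bears the acetyl group and one hydrogen, and the methyl group now stands on a doubly bonded ring carbon, C7.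

Geometries from B3LYP-D3(BJ)/def2-SVP; on them electronic energies in the gas phase, barriers from the reactant at its lowest located minimum. 26.2 kcal/mol at B3LYP/def2-SVP, 26.9 kcal/mol at B3LYP-D3(BJ)/def2-SVP: this step's barrier moves by +0.7 kcal/mol between the two. The class's own record, 136 steps computed alike: a median move of +0.4 kcal/mol, eight of ten from -0.3 kcal/mol to +1.2 kcal/mol: this step lies inside that span. Between B3LYP/def2-SVP and B3LYP-D3(BJ)/def2-SVP the class's median move is small, +0.4 kcal/mol: on a next step of this class computed alike it is the allowance that counts: 0.8 kcal/mol around the barrier at B3LYP/def2-SVP with the median added, as in eight of ten or more of these steps. This step's own sum, 26.6 kcal/mol, misses its barrier at B3LYP-D3(BJ)/def2-SVP by 0.3 kcal/mol: within the allowance; without the median added the miss is 0.7 kcal/mol; this step is one of the 136 steps counted.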